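Question: in `c1coc([C:8]([CH:6]=[CH2:7])=[O:4])c1.C1C[CH:1]=[CH:3]O1>>c1coc([C:8]2=[CH:6][CH2:7][C@@H:3]3OCC[C@@H:1]3[O:4]2)c1`, which bonds are made, which change their order, and what does the barrier of this step come to in two kinds of calculation? The step drawn here, read from left to right, is a hetero-Diels-Alder reaction of a heterodiene with an alkene. Two bonds have to be made, C7-C3 and O4-C1, and no bond breaks outright. Four bonds change their order: C6-C8 rises to a double bond, C7-C6 drops to a single bond, C8-O4 drops to a single bond, and C3-C1 drops to a single bond. The heterodiene is `[CH2:7]=[CH:6][C:8](=[O:4])c1ccco1`, a vinyl ketone whose four-atom chain runs C7, C6, C8, O4, with one double bond between C7 and C6 and another between C8 and O4. C7 is a methylene end, and C6 bears one hydrogen. C8 is the carbonyl carbon, and its third neighbour is a furan ring, attached through the ring carbon next to the furan oxygen. The alkene is `[CH:1]1=[CH:3]OCC1`, a dihydrofuran: a five-membered ring with one oxygen and two methylene groups. Its double bond joins C1 and C3, each bearing one hydrogen. C3 is bonded to the ring oxygen, and C1 is bonded to a ring methylene. The new ring in `[CH:6]1=[C:8](c2ccco2)[O:4][C@H:1]2CCO[C@H:3]2[CH2:7]1` has six atoms, O4, C8, C6, C7, C3 and C1, and it is fused to the five-membered ring through C3 and C1. C8 now bears O4 and the furan ring and is doubly bonded to C6, C7 is a methylene between C6 and C3, and C3 and C1 are stereocentres, bearing C7 and O4 respectively. Geometries from B3LYP-D3(BJ)/def2-SVP; on them electronic energies in the gas phase, barriers from the separated molecules. At B3LYP-D3(BJ)/def2-SVP this step's barrier is 17.9 kcal/mol, at B3LYP-D3(BJ)/def2-TZVP 21.7 kcal/mol: a move by +3.8 kcal/mol. Among the 153 steps of its class computed alike the median move is +3.8 kcal/mol; between +3.0 kcal/mol and +4.5 kcal/mol lie eight of ten: this step lies inside that span. What to allow for on a next step of this class computed alike: 0.8 kcal/mol around the barrier at B3LYP-D3(BJ)/def2-SVP with the class's median added, as in eight of ten or more of these steps. Tried on this step: 21.7 kcal/mol expected, 21.7 kcal/mol found at B3LYP-D3(BJ)/def2-TZVP: off by 0.0 kcal/mol, inside the allowance.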